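`[CH:8]#[N+:5][O-:7].C/[N:3]=[CH:9]/CC(F)(F)F`

Which bonds change in this step, how high is its barrier, and what does that barrier say for a next step of the same class? On the reacting carbon C8 of the nitrile oxide stands a bare hydrogen, on the imine nitrogen N3 a methyl group, and on the imine carbon C9 a hydrogen and a methylene that carries a trifluoromethyl group: `[CH:8]#[N+:5][O-:7].C/[N:3]=[CH:9]/CC(F)(F)F>>C[N:3]1[CH:8]=[N:5][O:7][C@@H:9]1CC(F)(F)F`. As drawn, from left to right, this step is a 1,3-dipolar cycloaddition of a nitrile oxide to an imine.

The nitrile oxide `[CH:8]#[N+:5][O-:7]` is a chain of three heavy atoms, C8, N5 and O7, with a triple bond between C8 and N5, a formal positive charge on N5 and a formal negative charge on O7. The imine `C/[N:3]=[CH:9]/CC(F)(F)F` has its double bond between N3 and C9. Its trifluoromethyl group stands on no reacting atom: the methylene links that group to C9.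

Two bonds form. C8-N3 joins the carbon end of the nitrile oxide to the imine nitrogen, and O7-C9 joins the oxygen end to the imine carbon. In the same step, C8-N5 drops to a double bond and N3-C9 drops to a single bond. No atom leaves either molecule. At the saddle point, the reacting atoms C8, N5, O7, C9 and N3 form a ring of five atoms.

The product `C[N:3]1[CH:8]=[N:5][O:7][C@@H:9]1CC(F)(F)F` has a new five-membered ring, closed by the two new bonds. The formal charges on N5 and O7 are gone. C8 keeps its hydrogen, N3 now bears three carbons, and C9 is a stereocentre bearing O7, N3, a hydrogen and the methylene.

On geometries from B3LYP-D3(BJ)/def2-SVP throughout: electronic energies in the gas phase, with barriers from the separated molecules. The barrier of this step: 14.6 kcal/mol at B3LYP/def2-SVP; 9.0 kcal/mol at B3LYP-D3(BJ)/def2-SVP; the move, -5.6 kcal/mol. For that change the class's median is -7.6 kcal/mol over 50 steps computed alike; eight of ten lie between -9.2 kcal/mol and -5.6 kcal/mol; this step lies at the upper edge of that span. The barrier at B3LYP/def2-SVP with the class's median added came within 2.0 kcal/mol of the barrier at B3LYP-D3(BJ)/def2-SVP in eight of ten or more of these steps: allow for as much on a next step of the class. This step's own sum, 7.0 kcal/mol, misses its barrier at B3LYP-D3(BJ)/def2-SVP by 2.0 kcal/mol: within the allowance; taken as it is, the barrier at B3LYP/def2-SVP misses that at B3LYP-D3(BJ)/def2-SVP by 5.6 kcal/mol; this step is itself among the 50 steps counted.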